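`Br[C:1]#[N+:2][O-:8].CCO[C:3]1=[CH:9]C(=O)CCC1`

Take the ring first, and ask what can be trusted about it: at the saddle point the reacting atoms form a ring of five, namely C1, N2, O8, C9 and C3. These atoms belong to the reaction `Br[C:1]#[N+:2][O-:8].CCO[C:3]1=[CH:9]C(=O)CCC1>>CCO[C@@:3]12CCCC(=O)[C@@H:9]1[O:8][N:2]=[C:1]2Br`.

What can be read from the drawing alone? On the left, C1 carries the bromine atom and is drawn with a triple bond to N2, and N2 bears a formal positive charge beside the negative O8. In the other molecule, C3 carries the ethoxy group and stands in a ring of six carbons, joined by a double bond to C9, and C9 is bonded to the ketone carbon of that ring. Two bonds must form, C1-C3 and O8-C9. C3-C9 drops to a single bond, and C1-N2 is drawn double on the right.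

As drawn, from left to right, this step is a 1,3-dipolar cycloaddition of a nitrile oxide to an alkene.

The saddle point and the minima on both sides were optimised at B3LYP-D3(BJ)/def2-SVP, and every other level here is a single point on those geometries. Two things remain open. How high does the saddle point stand above the separated molecules? And how much of that answer depends on the level used for the energy? Before any energy enters, one convention is needed: unless the sentence names something else, read every energy as electronic energy at B3LYP-D3(BJ)/def2-SVP in the gas phase and every barrier as measured from the separated molecules.

A careful reader asks for the differences before the values. What happens when only the basis set is changed? Set against B3LYP-D3(BJ)/def2-SVP, B3LYP-D3(BJ)/def2-TZVP//B3LYP-D3(BJ)/def2-SVP raises the barrier, counted from the separated molecules, by 2.7 kcal/mol; both barriers are in electronic energy in the gas phase. What does a different functional do on that basis set? Set against B3LYP-D3(BJ)/def2-SVP, M06-2X/def2-TZVP//B3LYP-D3(BJ)/def2-SVP raises the barrier, counted from the separated molecules, by 10.0 kcal/mol; both barriers are in electronic energy in the gas phase. The next name deserves the same test. Set against B3LYP-D3(BJ)/def2-SVP, ωB97M-V/def2-TZVP//B3LYP-D3(BJ)/def2-SVP raises the barrier, counted from the separated molecules, by 5.7 kcal/mol; both barriers are in electronic energy in the gas phase. One level is still untested. Set against B3LYP-D3(BJ)/def2-SVP, ωB97X-D/def2-TZVP//B3LYP-D3(BJ)/def2-SVP raises the barrier, counted from the separated molecules, by 8.9 kcal/mol; both barriers are in electronic energy in the gas phase.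

A shift is a difference, and the barriers themselves still have to be stated. How high is each one? On the geometries optimised at B3LYP-D3(BJ)/def2-SVP, the saddle point's and those of the minima on both sides, the barrier in electronic energy above the separated molecules in the gas phase comes to 13.7 kcal/mol at B3LYP-D3(BJ)/def2-SVP, 16.4 kcal/mol at B3LYP-D3(BJ)/def2-TZVP, 23.7 kcal/mol at M06-2X/def2-TZVP, 19.4 kcal/mol at ωB97M-V/def2-TZVP and 22.6 kcal/mol at ωB97X-D/def2-TZVP.

The other end of the path needs the same scrutiny: what energy separates the product from the two starting molecules at each level? The level of the geometry gives a -33.9 kcal/mol reaction energy at B3LYP-D3(BJ)/def2-SVP in the gas phase, in electronic energy, between the separate, relaxed molecules of the two sides. With the basis set changed, the calculation has a -30.4 kcal/mol reaction energy at B3LYP-D3(BJ)/def2-TZVP//B3LYP-D3(BJ)/def2-SVP in the gas phase, in electronic energy, between the separate, relaxed molecules of the two sides. Next comes a -37.7 kcal/mol reaction energy at M06-2X/def2-TZVP//B3LYP-D3(BJ)/def2-SVP in the gas phase, in electronic energy, between the separate, relaxed molecules of the two sides. The following single point yields a -42.8 kcal/mol reaction energy at ωB97M-V/def2-TZVP//B3LYP-D3(BJ)/def2-SVP in the gas phase, in electronic energy, between the separate, relaxed molecules of the two sides. The series closes with a -35.6 kcal/mol reaction energy at ωB97X-D/def2-TZVP//B3LYP-D3(BJ)/def2-SVP in the gas phase, in electronic energy, between the separate, relaxed molecules of the two sides.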